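Up on the board we have the whole step as drawn: `COC(=O)c1ccc(O[C@@H]2O[C@H](CO)[C@H]([OH:9])[C@H](OCC(=O)O)[C@H]2O)cc1.Cn1cc[n+:2]([C:6](C)=O)c1.CC(=O)[O-:3]>>COC(=O)c1ccc(O[C@@H]2O[C@H](CO)[C@H]([O:9][C:6](C)=O)[C@H](OCC(=O)O)[C@H]2O)cc1.CC(=O)[OH:3].Cn1cc[n:2]c1`. The drawing shows an acyl transfer from an acyl imidazolium ion to an alcohol, with a carboxylate taking the proton.

Let us read the drawing slowly. The six-membered ring of the substrate holds one ring oxygen. It carries a hydroxymethyl arm, an aryl ether with a methyl ester in the para position, an ether side chain ending in a carboxylic acid group, and two hydroxyl groups, one of them O9-H9. The acetyl methylimidazolium is a five-membered ring with the positive charge drawn on N2, and its acetyl carbon C6 is bonded to N2. The acetate has its negative charge drawn on O3. On the right we find the acetyl group on O9, acetic acid and neutral methylimidazole. Reading both sides, O9-C6 and H9-O3 form, while C6-N2 and O9-H9 break.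

What would somebody reason from this drawing? The forecaster saw the structures, the bonds that change, the method and what was asked, but no number. The forecaster reasoned that in the gas phase the three partners should lie as a tight ion pair. The forecaster judged that the acetyl group on the cationic ring would be a very strong acylating agent, because its carbon-nitrogen bond should be weak and its leaving group neutral and stable. Acetate was expected to make O9 strongly alkoxide-like while taking H9. The forecaster pictured O9-C6 substantially formed and C6-N2 clearly stretched at the saddle point. It reasoned that so good a leaving group should make the two partial bonds similar, with the incoming oxygen bond slightly longer. The barrier should pay for breaking up the favourable ion pair. The forecaster reasoned that a very reactive electrophile and a strongly downhill step should offset that cost.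

Now we put the calculation on the board. The energies and geometries were produced by the neural network potential OrbMol v2. The potential was trained to match ωB97M-V with def2-TZVPD. The electronic energies were corrected by a small network taught on related steps at the potential's target DFT level. Numbers mean gas-phase electronic energy, measured from the minimum on the reactant side; at the reactant end the molecules form one complex. Bond orders are Wiberg's, computed with GFN2-xTB.

How high does the barrier lie? We write down a barrier that comes to 6.4 kcal/mol. The blind guess of 13.0 kcal/mol for the barrier lies 6.6 kcal/mol over the calculated value. Beside it goes a reaction energy that comes to -14.8 kcal/mol between the two end minima, with the products still together as one complex. A single arrangement and conformer of the partners was followed, and a lower one may exist.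

Now the proton. On the hydroxyl group we have O9-H9 at 1.01 Å in the path's first minimum. We add an O9-H9 distance of 1.24 Å in the transition structure and an O9-H9 bond order of 0.36. The acetate's side carries an H9-O3 separation of 1.17 Å in the transition state with an H9-O3 bond order of 0.47. The acetic acid on the right has H9-O3 of length 0.98 Å at the path's end.

Then the new bond to oxygen. The ester on the right has O9-C6 at 1.38 Å at the path's end. The calculation adds an O9-C6 bond order of 0.35 at the saddle point and an O9-C6 distance of 1.92 Å at the saddle. The forecast of 1.75 Å for O9-C6 is 0.17 Å shorter than the calculated value.

Last, the bond to the leaving ring. The acylated cation has C6-N2 of length 1.46 Å at the path's reactant end. We put next to it a C6-N2 bond order of 0.81 at the saddle point and a C6-N2 distance of 1.52 Å in the transition structure. The guess of 1.70 Å for C6-N2 is 0.18 Å longer than the calculated value. Electronic energies include no zero-point energy, and a hydrogen moves in this step. The path ends with the imidazole off the carbon, and a shallow adduct in between cannot be ruled out at the reference level.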